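Look first at what is drawn. In `CC(O)[CH:9](N)[OH:6]`, C9 carries an amino group, a hydroxyl oxygen O6 with its hydrogen H6, and a hydrogen H9; the neighbouring carbon holds a hydroxyl group and a methyl group. In `[CH2:1]=[O:2]` you have the carbonyl pair C1 and O2, with two hydrogens on C1. What has to happen? H9 passes from C9 to C1, and H6 passes from O6 to O2. So C1-H9 and O2-H6 form, C9-H9 and O6-H6 break, C9-O6 rises to a double bond and C1-O2 drops to a single bond. You end up with `CO` and `CC(O)C(N)=O`.

At the saddle point, the reacting atoms form a ring of six atoms. That saddle point and the minima on both sides were optimised at B3LYP-D3(BJ)/def2-SVP in the gas phase; every other level you meet today is a single point on those geometries. So what is open? How high is the barrier at each level, what does each level give for the reaction energy, and how large is each shift?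

What follows is electronic energy at B3LYP-D3(BJ)/def2-SVP in the gas phase wherever nothing else is named, with each barrier counted from the separated molecules. The calculation arrives at a barrier of 12.0 kcal/mol in electronic energy above the separated molecules at B3LYP-D3(BJ)/def2-SVP in the gas phase. Now the other levels, on the same geometries. For this saddle point you get a barrier of 15.6 kcal/mol in electronic energy above the separated molecules at B3LYP/def2-SVP//B3LYP-D3(BJ)/def2-SVP in the gas phase. Next in line stands a barrier of 20.2 kcal/mol in electronic energy above the separated molecules at M06-2X/def2-TZVP//B3LYP-D3(BJ)/def2-SVP in the gas phase. And the last level? There you find a barrier of 21.9 kcal/mol in electronic energy above the separated molecules at ωB97M-V/def2-TZVP//B3LYP-D3(BJ)/def2-SVP in the gas phase.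

Now turn to the two ends of the step. Write down a reaction energy in electronic energy between the separate, relaxed molecules of the two sides at B3LYP-D3(BJ)/def2-SVP in the gas phase that comes to -21.2 kcal/mol. Beside it goes a reaction energy in electronic energy between the separate, relaxed molecules of the two sides at B3LYP/def2-SVP//B3LYP-D3(BJ)/def2-SVP in the gas phase that comes to -22.1 kcal/mol. The third entry is a reaction energy in electronic energy between the separate, relaxed molecules of the two sides at M06-2X/def2-TZVP//B3LYP-D3(BJ)/def2-SVP in the gas phase that comes to -20.1 kcal/mol, and the fourth is a reaction energy in electronic energy between the separate, relaxed molecules of the two sides at ωB97M-V/def2-TZVP//B3LYP-D3(BJ)/def2-SVP in the gas phase that comes to -20.1 kcal/mol.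

Back to the barrier: how large is each shift? Set against B3LYP-D3(BJ)/def2-SVP, B3LYP/def2-SVP//B3LYP-D3(BJ)/def2-SVP raises the barrier, counted from the separated molecules, by 3.6 kcal/mol, both in electronic energy in the gas phase. For the next level, set against B3LYP-D3(BJ)/def2-SVP, M06-2X/def2-TZVP//B3LYP-D3(BJ)/def2-SVP raises the barrier, counted from the separated molecules, by 8.3 kcal/mol, both in electronic energy in the gas phase. And for the last one, set against B3LYP-D3(BJ)/def2-SVP, ωB97M-V/def2-TZVP//B3LYP-D3(BJ)/def2-SVP raises the barrier, counted from the separated molecules, by 9.9 kcal/mol, both in electronic energy in the gas phase.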